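`FC(F)(F)[CH:9]=[CH2:4].Fc1ccc([C:7](=[O:1])[O:6][OH:3])cc1>>FC(F)(F)[C@H:9]1[CH2:4][O:3]1.Fc1ccc([C:7]([OH:1])=[O:6])cc1`

`NC(=O)[CH:9]=[CH2:4].Fc1ccc([C:7](=[O:1])[O:6][OH:3])cc1>>NC(=O)[C@H:9]1[CH2:4][O:3]1.Fc1ccc([C:7]([OH:1])=[O:6])cc1`

The two reactions drawn here belong to one class: read from left to right, each is an epoxidation of an alkene by a peracid (the Prilezhaev reaction).

What stays the same in the trifluoromethyl member and the carbamoyl member is the oxidant and every reacting atom. The peracid is a benzene ring with fluorine para to C7; C7 carries the carbonyl oxygen O1 and the peroxy oxygen O6, and O6 is joined to O3, which carries H3. The alkene in each member has a methylene end, C4, doubly bonded to C9, and C9 carries one hydrogen and one further group.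

The drawn change is the same in both members. O3 leaves the peracid for the alkene: O3-O6 breaks, while C4-O3 and C9-O3 form. O3-H3 breaks and H3-O1 forms, which places the hydrogen on the former carbonyl oxygen. C4-C9 drops to a single bond, C7-O1 drops to a single bond, and O6-C7 rises to a double bond.

The one group that is changed stands directly on C9, an atom that gains a bond to O3. In the trifluoromethyl member it is a carbon bearing three fluorines; in the carbamoyl member it is a carbonyl carbon bearing an amino group. None of the bonds drawn as forming or breaking lies inside this group, and C4 carries hydrogens alone.

Each alkene becomes an epoxide, a three-membered ring of two carbons and one oxygen, with the changed group on a ring carbon. The peracid becomes the corresponding fluorinated benzoic acid in both members.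

Two barriers that lie 1.0 kcal/mol or less apart count as too close to call; the level B3LYP-D3(BJ)/def2-SVP and the gas phase apply to every barrier here; the zero of both barriers is the separated molecules; one set of geometries, from B3LYP-D3(BJ)/def2-SVP, serves both kinds of energy, and the harmonic frequencies come from there too; 298.15 K and 1 atm, ideal gas, are the conditions of the free energies; two freely moving molecules have become one body at the saddle point, which trades translation and rotation for vibration, and the free energy counts this trade where the electronic energy does not.

In electronic energy, the trifluoromethyl member has a barrier of 17.8 kcal/mol and the carbamoyl member one of 13.1 kcal/mol: the two lie 4.7 kcal/mol apart, and the carbamoyl member has the lower barrier.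

In free energy one finds a barrier of 28.3 kcal/mol for the trifluoromethyl member and of 24.4 kcal/mol for the carbamoyl member; between the two lies a gap of 3.9 kcal/mol, the carbamoyl member being the lower.

With the change of the kind of energy the trifluoromethyl member's barrier moves by +10.5 kcal/mol and the carbamoyl member's by +11.3 kcal/mol: the gap (the carbamoyl member's barrier less the trifluoromethyl member's) goes from -4.7 kcal/mol to -3.9 kcal/mol and so moves by 0.8 kcal/mol.

Across 551 counted pairs of 404 reactions in this class, a barrier's move has a median size of 10.9 kcal/mol, a gap's move one of 0.3 kcal/mol, and eight of ten gaps move by no more than 0.8 kcal/mol; counted over the 390 pairs whose gap is called in electronic energy: the same order in free energy in 361, the other order in none, too close to call in 29; this pair is among those counted.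

For a further pair of this class, the gap in electronic energy carries over to free energy as it is, within 0.8 kcal/mol in eight cases of ten; a single barrier is another matter: its median move, 10.9 kcal/mol, is at least twice the gap's, 0.3 kcal/mol; the 0.8 kcal/mol comes from the spread of the gaps' moves and says nothing of the error of the harmonic treatment.

This pair's own move of the gap, 0.8 kcal/mol, lies within the 0.8 kcal/mol that covers eight cases of ten; the carbamoyl member has the lower barrier in electronic energy and in free energy alike: the order holds.

How often such an estimate holds was counted on some computed cases of the class; for further cases it may hold less often.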